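Look first at what is drawn on the board: `C[B:8](C)[C@H:4]1[CH:3]=[CH:9][CH:6]=[C:7]1c1ccccc1`. You have a five-membered ring. Its one saturated carbon, C4, carries the dimethylboryl group, with boron as B8. Who are the neighbours of C4? On one side stands C3, which carries a hydrogen, and on the other stands C7, which carries a phenyl group. The diene in the ring runs from C3 through C9 and C6 to C7, and its two ends are those same neighbours.

Where can the boron go, then? You have two choices. Here is the shift onto the substituted carbon: `C[B:8](C)[C@H:4]1[CH:3]=[CH:9][CH:6]=[C:7]1c1ccccc1>>C[B:8](C)[C@@:7]1(c2ccccc2)[CH:4]=[CH:3][CH:9]=[CH:6]1`. B8-C7 forms and B8-C4 breaks. On this path C4-C3 and C6-C9 rise to double bonds, while C7-C6 and C9-C3 drop to single bonds. Now the shift away from the group: `C[B:8](C)[C@@H:4]1[CH:3]=[CH:9][CH:6]=[C:7]1c1ccccc1>>C[B:8](C)[C@H:3]1[CH:4]=[C:7](c2ccccc2)[CH:6]=[CH:9]1`. B8-C3 forms and B8-C4 breaks. Here C4-C7 and C9-C6 rise to double bonds, while C3-C9 and C6-C7 drop to single bonds. The reactants drawn for the two paths are mirror images, but either enantiomer can take either path.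

What would you guess from the drawings alone? The forecaster reasoned that the phenyl group on C7 would decide the matter. It expected that C7 would become tetrahedral in the shift onto the substituted carbon and that the phenyl would lose its conjugation with the ring diene. It argued that the transition state would already pay part of that loss as C7 pyramidalized. The two methyl groups on boron would also have to approach a carbon already carrying a phenyl ring, whereas C3 would offer only a hydrogen. In the shift away from the group, the phenyl should stay conjugated on a trigonal C7. The forecaster judged that any electronic help from the phenyl would be present in both transition states. The forecaster expected that the shift away from the group would have the lower barrier. It guessed a size for the gap as well.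

For what comes now, energies are given in electronic energy at ωB97M-V/def2-TZVP//B3LYP-D3(BJ)/def2-SVP in the gas phase, unless something else is named, and a barrier is counted from the reactant at its lowest located minimum. The blind forecast that the shift away from the group path would have the lower barrier holds: the barrier in electronic energy above the reactant at its lowest located minimum at ωB97M-V/def2-TZVP//B3LYP-D3(BJ)/def2-SVP in the gas phase on the shift onto the substituted carbon path, 7.4 kcal/mol, is higher than that on the shift away from the group path, 3.6 kcal/mol. On the size of the gap, the blind forecast of 2.5 kcal/mol for the gap by which the shift away from the group path would lie below the other, both barriers taken in electronic energy above the reactant at its lowest located minimum at ωB97M-V/def2-TZVP//B3LYP-D3(BJ)/def2-SVP in the gas phase, came out 1.3 kcal/mol too small, which counts as a hit.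

Put the two paths side by side and the calculation states that the shift away from the group path is favoured over the shift onto the substituted carbon path, of the paths computed. In the computed energies, the barrier in electronic energy above the reactant at its lowest located minimum at ωB97M-V/def2-TZVP//B3LYP-D3(BJ)/def2-SVP in the gas phase of the shift away from the group path lies 3.8 kcal/mol below that of the shift onto the substituted carbon path. And what of the two products? Here the calculation has it that the reaction energy in electronic energy between the separate, relaxed molecules of the two sides at ωB97M-V/def2-TZVP//B3LYP-D3(BJ)/def2-SVP in the gas phase on the shift away from the group path, 1.5 kcal/mol, is lower than that on the shift onto the substituted carbon path, 5.9 kcal/mol.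

Now go to the transition states themselves. For the terms you will meet there, bond orders are Wiberg bond orders in the IAO basis and charges are IAO charges, at B3LYP-D3(BJ)/def2-SVP. How far have the bonds come? The two forming and breaking bonds have made 66% of their change in bond order on average at the transition state of the shift onto the substituted carbon path, and the transition state of the shift onto the substituted carbon path is late. Turn to the other path: the two forming and breaking bonds have made 57% of their change in bond order on average at the transition state of the shift away from the group path, and the transition state of the shift away from the group path is central. Set next to each other, the mean share of their change in bond order that the two forming and breaking bonds have made at the transition state of the shift onto the substituted carbon path, 66%, is larger than that at the transition state of the shift away from the group path, 57%.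

What do the two paths share? The two paths are about the same in the charge on C4 and the synchronicity, all at the transition state. So look at the atoms that receive the boron, and at the boron itself. On the one path you find B8 with a charge of 0.29 e at the transition state of the shift onto the substituted carbon path, beside C7 with a charge of -0.06 e. On the other you find B8 with a charge of 0.27 e at the transition state of the shift away from the group path, beside C3 with a charge of -0.20 e.

Last comes a second pair of barriers for you to set beside the ones you have: the barrier in electronic energy above the reactant at its lowest located minimum at B3LYP-D3(BJ)/def2-SVP in the gas phase on the shift onto the substituted carbon path, 9.6 kcal/mol, is higher than that on the shift away from the group path, 4.6 kcal/mol.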